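`N#C[C:2]1=[CH:5][CH:3]=[CH:6]C1.N#C[CH:7]=[CH2:4]>>N#C[C@@:2]12C[C@@H:6]([CH:3]=[CH:5]1)[C@H:7](C#N)[CH2:4]2`

`Cl[C:2]1=[CH:5][CH:3]=[CH:6]C1.N#C[CH:7]=[CH2:4]>>N#C[C@H:7]1[C@H:6]2C[C@:2](Cl)([CH:5]=[CH:3]2)[CH2:4]1`

Each of the two reactions drawn here, read from left to right, is a Diels-Alder reaction.

Both reactions use the same partner, acrylonitrile: an alkene whose C7 carries a cyano group and whose C4 is a plain methylene end. Both also use a cyclopentadiene ring of five carbons as the diene, with double bonds C2-C5 and C3-C6, a single bond C5-C3, and an unlabelled methylene carbon linking C2 and C6. The bond changes are the same in the cyano member and the chloro member. C2-C4 forms and C6-C7 forms, so two new bonds tie the ends of the diene to the ends of the alkene. C2-C5, C3-C6 and C4-C7 each drop to a single bond, and C5-C3 rises to a double bond. The one group that changes sits on C2: the cyano member has a cyano group there, the chloro member a chlorine atom. C2 is itself a reacting atom, the diene end that gains the new bond C2-C4. Each product is a bridged bicycle: a six-membered ring of C2, C5, C3, C6, C7 and C4, with the unlabelled methylene carbon as a bridge between C2 and C6. The partner's cyano group stays on C7, and the changed group stays on C2, now a bridgehead.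

A barrier means, for both members, the height above the separated molecules; at 1.0 kcal/mol or less a gap counts as too close to call; the geometries come from B3LYP-D3(BJ)/def2-SVP for both levels; the kind of energy and the medium stay the same throughout: electronic energy, in the gas phase.

At M06-2X/def2-TZVP, the cyano member has a barrier of 15.9 kcal/mol and the chloro member one of 14.0 kcal/mol; the chloro member's is the lower by 1.9 kcal/mol.

The barriers at ωB97M-V/def2-TZVP are 16.3 kcal/mol for the cyano member and 14.5 kcal/mol for the chloro member: the two lie 1.8 kcal/mol apart, and the chloro member has the lower barrier.

Between M06-2X/def2-TZVP and ωB97M-V/def2-TZVP the two barriers move by +0.4 kcal/mol (the cyano member) and +0.5 kcal/mol (the chloro member); the gap, the chloro member's barrier less the cyano member's, goes from -1.9 kcal/mol to -1.8 kcal/mol: a move of 0.1 kcal/mol.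

With 3,577 pairs of 3,821 reactions of this class counted, a single barrier moves by a median of 0.8 kcal/mol, the gap of a pair by a median of 0.2 kcal/mol, signs left aside; eight of ten gaps stay within 0.3 kcal/mol; among the 1,957 pairs with a called gap at M06-2X/def2-TZVP the order is the same at ωB97M-V/def2-TZVP for 1,832, the other way round for none and too close to call for 125; this pair is among those counted.

For a further pair of this class, what the gap is at M06-2X/def2-TZVP serves as the estimate at ωB97M-V/def2-TZVP, and eight of ten stay within 0.3 kcal/mol of that; a single barrier is another matter: its median move, 0.8 kcal/mol, is at least twice the gap's, 0.2 kcal/mol; how true either level is lies outside these numbers.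

Worked on this pair: a move of 0.1 kcal/mol, within the allowance of 0.3 kcal/mol; the chloro member has the lower barrier at M06-2X/def2-TZVP and at ωB97M-V/def2-TZVP alike: the order holds.

How often such an estimate holds was counted on some computed cases of the class; for further cases it may hold less often.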